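Let us begin with the bonds. You start from `C[O:6][C:2](=O)C[N:4]=[C:7](C)C` and you end at `C[O:6][C:7](C)(C)[N:4]1C[C:2]1=O`. Read the two drawings side by side. In the reactant O6 carries a methyl group and sits on the ester carbon C2, and N4 is doubly bonded to C7, the carbon with two methyl groups. In the product O6 has left C2 and sits on C7, while N4 is now joined to C2. That gives you two new bonds and one lost bond: C2-N4 forms, C7-O6 forms, C2-O6 breaks. And C7-N4 drops to a single bond. What does the new link between nitrogen and C2 close? A ring of three atoms in the product, made of N4, the methylene carbon and C2. Which atoms do the work? C2, N4, C7 and O6, and at the transition state these reacting atoms form a ring of four. Now ask yourself: which other reactions change the same bonds?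

What makes these reactions one class: C2-N4 and C7-O6 form, C2-O6 breaks, and C7-N4 changes its bond order; one reactant molecule; the RGD1 data set, computed anew at B3LYP-D3(BJ)/def2-SVP. Nothing else is shared by rule. The numbers of the class are counted over 47 of the reactions of this class from the RGD1 data set that we have computed anew, each with a path of our own that joins its two ends.

Geometry comes before energy today. How do the saddle points of that collection look? Among them you find a 90th-percentile C2-N4 length of 2.41 Å at the transition states of the class, a median C7-O6 length of 1.72 Å and a 10th-percentile C2-O6 length of 1.67 Å. What does that let you say about our molecule in advance? Take the bonds in turn. For the ring-closing bond, the class card's estimate of 2.21 Å for C2-N4 at the transition state, made without this reaction, came out 0.31 Å too long. For the bond that brings the methoxy oxygen to C7, the class card's estimate of 1.72 Å for C7-O6 at the transition state, made without this reaction, came out 0.11 Å too long. For the bond that lets the oxygen go, the class card's estimate of 2.18 Å for C2-O6 at the transition state, made without this reaction, came out 0.40 Å too long. The optimised saddle point of our own reaction has 1.90 Å for C2-N4 and 1.61 Å for C7-O6 and 1.78 Å for C2-O6 at the transition state. How do the two bonds at oxygen compare? Here C7-O6 at the transition state, 1.61 Å, is shorter than C2-O6, 1.78 Å.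

You will also want to know how far the bonds have changed, and for that you need a yardstick: the bond orders are of Wiberg's kind, in the IAO basis, at B3LYP-D3(BJ)/def2-SVP. By that yardstick, at the transition state, C2-N4 is less advanced than C2-O6. Where along the path does the saddle point lie? By the computed path, this is a central transition state.

Now the energies, and a convention before them: unless something else is named, an energy here is an electronic energy at ωB97M-V/def2-TZVP on geometries from B3LYP-D3(BJ)/def2-SVP in the gas phase, and a barrier is counted from the minimum at the reactant end of the path. What is the anchor? It is a median barrier of the class of 63.2 kcal/mol in electronic energy above the minimum at the reactant end of the path. How wide is the spread around it? Two percentiles mark it out for you: a 10th-percentile barrier of the class of 49.1 kcal/mol and a 90th-percentile barrier of the class of 82.3 kcal/mol. Then the step from the collection to our case: the class card's estimate of 62.8 kcal/mol for the barrier in electronic energy above the minimum at the reactant end of the path at ωB97M-V/def2-TZVP//B3LYP-D3(BJ)/def2-SVP in the gas phase, made without this reaction, came out 6.9 kcal/mol too low. How good is this way of estimating across the collection? The test gives a mean absolute error of 12.3 kcal/mol for the card's own estimate of the barrier in electronic energy (the median of the other members), each member left out in turn. What, finally, does the calculation on our own molecule say? Between its two ends the path has a reaction energy of 32.6 kcal/mol in electronic energy between the minima at the two ends of the path at ωB97M-V/def2-TZVP//B3LYP-D3(BJ)/def2-SVP in the gas phase. The climb to the four-atom saddle point comes out as a 69.7 kcal/mol barrier in electronic energy above the minimum at the reactant end of the path at ωB97M-V/def2-TZVP//B3LYP-D3(BJ)/def2-SVP in the gas phase.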